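The problem as it is set. The step is `[H]/N=[C:8](\[N:3]=[C:2](C)[CH3:5])[N:9](C)C>>[H]/N=[C:8](\[N:3]=[C-:2]\C)[N+:9](C)(C)[CH3:5]`. For the convention, the level is B3LYP-D3/TZVP in the gas phase and the energies are given in electronic energy, unless something else is named; a barrier is counted from the reactant as the data set optimised it on its own. The RGD1 data set gives the energies, at B3LYP-D3/TZVP; ours, on the set's geometries, are the bond orders and charges, at B3LYP-D3(BJ)/def2-SVP; the set assigned the saddle point to this reaction with a trained classifier, and it reports no path followed from it at a DFT level. What are the barrier and the reaction energy of this step?

I begin with the drawn structures. The reactant is `[H]/N=[C:8](\[N:3]=[C:2](C)[CH3:5])[N:9](C)C`, a neutral molecule. C2 carries two methyl groups and is doubly bonded to N3. N3 is bonded to C8, and C8 carries the dimethylamino nitrogen N9. The product is `[H]/N=[C:8](\[N:3]=[C-:2]\C)[N+:9](C)(C)[CH3:5]`. There N9 has three methyl groups and a formal positive charge, and C2 has one methyl group and a formal negative charge. So one methyl group changes its place. C5-C2 breaks. C5-N9 forms. I commit to that: a methyl shift inside one molecule.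

What kind of transition state is it? I count the reacting atoms: C5, C2, N3, C8, N9. They form a ring of five atoms. The methyl carbon C5 sits between the carbon that gives it up and the nitrogen that takes it.

How long are the two partial bonds? The forecaster pictured a displacement at the methyl carbon in which both partial bonds would be stretched. It reasoned that the product bond to nitrogen should be the shorter kind of bond and that the transition state should lie late, so the breaking bond was expected to be somewhat longer than the forming one. Now the geometry of the saddle point. On the forming bond: the blind forecast of 2.10 Å for C5-N9 at the transition state was 0.12 Å too long, which counts as a hit. On the breaking bond: the forecast of 2.20 Å for C5-C2 was 0.35 Å too short.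

How far has each bond changed? I need a measure for that: bond orders are Wiberg bond orders in the IAO basis and charges are IAO charges, at B3LYP-D3(BJ)/def2-SVP on the data set's geometries. On the forming bond, C5-N9 has made 51% of its change in bond order at the transition state. On the breaking bond, C5-C2 has made 67% of its change in bond order. On where the saddle point stands: the saddle point is central. The methyl carbon itself is my next question. The calculation gives a charge of -0.32 e on C5 at the transition state, with a charge of -0.12 e on C2 beside it.

How high is the barrier? The forecaster reasoned that carbon should be a poor leaving group. It expected the product with its separated charges to lie high above the neutral reactant, since no solvent would be there to steady those charges. The forecaster thought the dimethylamino nitrogen would be a weakened nucleophile because it shares its lone pair with the amidine unit. It also argued that the five-membered ring should force an angle at the methyl carbon away from the linear one. All of this should push the barrier up, in the forecaster's view.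

I turn to the energy. For the climb the calculation gives a barrier in electronic energy at B3LYP-D3/TZVP in the gas phase (above the reactant as the data set optimised it on its own) that comes to 104.3 kcal/mol. On the barrier: the blind forecast of 62.0 kcal/mol for the barrier in electronic energy at B3LYP-D3/TZVP in the gas phase (above the reactant as the data set optimised it on its own) was 42.3 kcal/mol too low.

Where does the product stand? For the two sides the calculation gives a reaction energy in electronic energy at B3LYP-D3/TZVP in the gas phase (between the molecules of the two sides, each as the data set optimised it on its own) that comes to 77.2 kcal/mol. The way back is the remaining question. For it the calculation gives a 27.2 kcal/mol reverse barrier in electronic energy at B3LYP-D3/TZVP in the gas phase (above the product as the data set optimised it on its own).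

In short: a barrier of 104.3 kcal/mol in electronic energy at B3LYP-D3/TZVP in the gas phase (above the reactant as the data set optimised it on its own); a reaction energy of 77.2 kcal/mol in electronic energy at B3LYP-D3/TZVP in the gas phase (between the molecules of the two sides, each as the data set optimised it on its own).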